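Student: How do I read this step from the drawing, `C[C@H]1C[C@@H](O)[C@]23C[C@H](CC[C@]12O)C(C)(C)[C@]3(C)[OH:7].Cn1cc[n+:2]([C:5](C)=O)c1.C[C:1](=O)[O-:8]>>C[C@H]1C[C@@H](O)[C@]23C[C@H](CC[C@]12O)C(C)(C)[C@]3(C)[O:7][C:5](C)=O.C[C:1](=O)[OH:8].Cn1cc[n:2]c1`?

Tutor: Begin with the groups on the reacting atoms. O7 is a hydroxyl oxygen of the substrate, and H7 is its hydrogen. The carbon bearing O7 also carries a methyl group, and its two remaining neighbours are a carbon with two methyl groups and a ring carbon that carries no hydrogen. The substrate holds two other hydroxyl groups, and the drawn product keeps both. C5 is the acetyl carbon of the acetyl methylimidazolium: it carries a methyl group and a carbonyl oxygen, and it is bonded to N2, the ring nitrogen with the positive charge as drawn. The other ring nitrogen carries a methyl group. The imidazolium ring has five atoms. O8 is the negatively charged oxygen of the acetate, bonded to C1.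

What happens here is an acyl transfer from an acyl imidazolium ion to an alcohol, with a carboxylate taking the proton.

O7-C5 and H7-O8 form; C5-N2 and O7-H7 break. Now the open questions. At the saddle point, is C5 bonded to O7, to N2, or to both? Does H7 sit on O7 or on O8?

In the reactant the computation yields C5-N2 at 1.46 Å at the path's start, beside O7-H7 at 0.98 Å at the reactant end. The saddle point shows 1.75 Å for O7-C5 and 1.04 Å for H7-O8 and 1.59 Å for C5-N2 and 1.55 Å for O7-H7. In the product the optimised structure shows O7-C5 of length 1.33 Å at the product end of the path, with H7-O8 of length 0.99 Å at the product end of the path.

For the next question, Wiberg bond orders are those of GFN2-xTB. How much of each bond is present at the saddle point? The new bonds show an O7-C5 bond order of 0.56 at the saddle point and an H7-O8 bond order of 0.68. Beside these stand a C5-N2 bond order of 0.71 and an O7-H7 bond order of 0.13. On the acetate, the transition state has a C1-O8 bond order of 1.23.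

How high is the barrier of this step, and where does it come out? The source of both energies and geometries is OrbMol v2, a neural network potential. The potential approximates ωB97M-V with def2-TZVPD. Electronic energies were corrected by a small network taught on similar steps at the potential's target DFT level. For the energies, gas-phase electronic energy is meant, counted from the reactant-side minimum; at the reactant end the molecules form a single complex. This step has a 24.9 kcal/mol barrier. Over the whole step there is a reaction energy of -11.1 kcal/mol between the minima at either end, with the products together as one complex. The start is one located arrangement of the partners, in one conformer, which need not be the lowest. The electronic energies hold no zero-point energy, and a hydrogen moves in this step. A hydrogen bond that is not drawn joins a hydroxyl hydrogen that stays on its atom to an oxygen (one bond from C1) at all three points. The drawing leaves out a hydrogen bond from another hydroxyl hydrogen that stays on its atom to a carbonyl oxygen, present at the end. A hydrogen bond that is not drawn joins the former H7 to a hydroxyl oxygen (four bonds from O7) at the end. The path ends with the imidazole off the carbon, and a shallow adduct in between cannot be ruled out at the reference level.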